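I take the drawing as it stands: `CS(=O)(=O)[N:4]=[N+:7]=[N-:6].C1CO[CH:8]=[CH:1]C1>>CS(=O)(=O)[N:4]1[N:7]=[N:6][C@@H:1]2CCCO[C@H:8]12`. Partner A is `CS(=O)(=O)[N:4]=[N+:7]=[N-:6]`, which bears N4, N6 and N7, and partner B is `[CH:1]1=[CH:8]OCCC1`, which bears C1 and C8. I begin with the frontier orbitals of each. Partner A has the HOMO of partner A at -8.2 eV at B3LYP-D3(BJ)/def2-SVP and the LUMO of partner A at -2.1 eV at B3LYP-D3(BJ)/def2-SVP. Partner B has the HOMO of partner B at -5.9 eV at B3LYP-D3(BJ)/def2-SVP and the LUMO of partner B at 0.8 eV at B3LYP-D3(BJ)/def2-SVP. Which pairing of orbitals lies closer? I compare the two gaps, and the gap from the HOMO of partner B to the LUMO of partner A at B3LYP-D3(BJ)/def2-SVP, 3.8 eV, is smaller than the gap from the HOMO of partner A to the LUMO of partner B at B3LYP-D3(BJ)/def2-SVP, 9.1 eV. I note that pairing and move on to the bonds.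

The step drawn here, read from left to right, is a 1,3-dipolar cycloaddition of an azide to an alkene. Now the bonds, read off the structures. N4-C8 forms and N6-C1 forms, and these two new bonds close a five-membered ring through N4, N7, N6, C1 and C8. N4-N7 drops to a single bond, and C8-C1 drops to a single bond. N4 carries the methylsulfonyl group. C8 carries the ring oxygen, and C1 carries a ring methylene. Do the two bonds close in a single stage? Which of them has come further at the saddle point? Which way does charge move? What does it cost to bend each partner? I take these in turn.

The path has a single stage. I go to the saddle point and look at the lengths. The optimised structure has N4-C8 at 2.27 Å and N6-C1 at 2.02 Å at the transition state. Beside them I set N4-C8 measuring 1.48 Å at the product end of the path and N6-C1 measuring 1.48 Å. How far has each bond come? The charges are IAO charges and the bond orders are of Wiberg's kind, in the IAO basis, at B3LYP-D3(BJ)/def2-SVP. N4-C8 stands at 27% of its change in bond order at the transition state, and N6-C1 stands at 46% of its change in bond order. I read the sequence next: along the path N6-C1 changes before N4-C8. The saddle point is early.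

Now the charge. Partner B has given up 0.24 e of charge at the transition state, and partner A has taken up 0.24 e of charge at the transition state.

Only now do I turn to energy. What follows is electronic energy at ωB97X-D/def2-TZVP on geometries from B3LYP-D3(BJ)/def2-SVP in the gas phase, with each barrier counted from the separated molecules, wherever nothing else is named. How high is the climb? The calculation gives a 20.4 kcal/mol barrier above the separated molecules, in electronic energy at ωB97X-D/def2-TZVP//B3LYP-D3(BJ)/def2-SVP in the gas phase. Now the cost of bending each partner into shape. The 30.0 kcal/mol of electronic energy to distort partner A, the 8.6 kcal/mol of electronic energy to distort partner B and the electronic interaction energy of -28.8 kcal/mol between them add up to the barrier of 9.8 kcal/mol in electronic energy above the separated molecules at B3LYP-D3(BJ)/def2-SVP in the gas phase. Where does the step end? It ends with a -27.9 kcal/mol reaction energy between the separate, relaxed molecules of the two sides, in electronic energy at ωB97X-D/def2-TZVP//B3LYP-D3(BJ)/def2-SVP in the gas phase.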